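`C[SiH2:2][CH2:6]/[CH:4]=[CH:8]/Cc1ccccc1>>C[SiH2:2][C@@H:8](Cc1ccccc1)[CH:4]=[CH2:6]`

`C[SiH2:2][CH2:6]/[CH:4]=[CH:8]/c1ccc(F)cc1>>C[SiH2:2][C@H:8](c1ccc(F)cc1)[CH:4]=[CH2:6]`

The pair shown is made of two reactions of a single class: from left to right as drawn, a 1,3-silyl shift of an allylsilane each time.

The single change between the two structures is the group on C8: a benzyl group in the benzyl member, a 4-fluorophenyl group in the 4-fluorophenyl member. On the left-hand side of each reaction stands an open-chain silane: the silicon atom Si2 carries a methyl group and two hydrogens and is bonded to the methylene carbon C6, C6 is joined to C4, and C4 is double-bonded to C8. On the right-hand side stands an isomer of that molecule, in which Si2 is bonded to C8 and C8 carries a vinyl group made up of C4 and C6, with C6 as its terminal methylene. The Si2-C8 bond is new on the right-hand side, and the Si2-C6 bond is gone. C6-C4 rises to a double bond, and C4-C8 drops to a single bond. The varied group sits on C8, an atom whose bonds change, on both sides of both reactions. The benzyl group is attached there through its methylene carbon, which places its ring one carbon away from C8. The ring of the 4-fluorophenyl group is bonded to C8 itself, with the fluorine para to that bond.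

A reaction energy is, for both members, the difference between the reactant and the product, each at its lowest located minimum, left-hand side subtracted from right-hand side; the four numbers rest on the structures optimised in the gas phase; only the medium changes; the reaction energies stay electronic and at B3LYP-D3(BJ)/def2-SVP; a difference of 1.0 kcal/mol or less is too close to call; above that, the lower reaction energy is the more negative or less positive one.

In the gas phase the benzyl member shows a reaction energy of 3.7 kcal/mol, the 4-fluorophenyl member one of 6.2 kcal/mol; the difference comes to 2.5 kcal/mol, and the lower value belongs to the benzyl member.

Taken in a conductor-like polarizable continuum model of toluene, the reaction energy is 3.8 kcal/mol in the benzyl member's case and 6.1 kcal/mol in the 4-fluorophenyl member's, so that the benzyl member lies 2.3 kcal/mol lower.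

Subtracting the benzyl member's reaction energy from the 4-fluorophenyl member's gives the energy of a formal exchange: the 4-fluorophenyl member's reaction forwards, the benzyl member's backwards.

Between the gas phase and the conductor-like model of toluene the shifts in reaction energy are +0.1 kcal/mol for the benzyl member, -0.1 kcal/mol for the 4-fluorophenyl member; the difference between the two changes by 0.2 kcal/mol, from +2.5 kcal/mol to +2.3 kcal/mol.

For this class the count runs over 241 pairs, which draw on 183 reactions: by size, reaction energies shift by 0.1 kcal/mol in the median and differences change by 0.1 kcal/mol; eight in ten differences change by no more than 0.3 kcal/mol; 133 pairs can be ranked in the gas phase, and in the conductor-like model of toluene the ranking is unchanged in 127, reversed in none and lost, as too close, in 6; this pair is part of that count.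

For a pair of the class that was not counted, estimate the difference in the conductor-like model of toluene by the one in the gas phase; eight times out of ten the two lie within 0.3 kcal/mol; of the 133 ranked pairs the ranking survives in 127; in this class one reaction energy alone shifts no more than a difference changes: 0.1 kcal/mol against 0.1 kcal/mol in the median; whether the continuum model is right in itself, these counts do not say.

The rule, applied to this pair, misses by 0.2 kcal/mol, within the 0.3 kcal/mol allowed; the ranking is the same both times: the benzyl member lies lower in the gas phase and in the conductor-like model of toluene.

How often such an estimate holds was counted on some computed cases of the class; for further cases it may hold less often.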